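In `C=[CH:2][C:7](=[O:8])/[CH:1]=[CH:4]/N>>C=[CH:2][C@H:4](N)[CH:1]=[C:7]=[O:8]` one bond has to be made, C4-C2, and one has to be broken, C7-C2. By its class are meant the steps of two public data sets, computed anew, that share its pattern of bonds formed, broken and changed in order between the same elements. The reactant is an open-chain ketone, uncharged as drawn, with a chain of five carbon atoms and a nitrogen atom at one end of it. The carbonyl carbon C7 carries O8 by a double bond and has an alkenyl arm on each side. One arm is a vinyl group, attached through C2, which bears one hydrogen and is double-bonded to an unlabelled methylene end. The other arm runs from C7 to C1 and on to C4, with a double bond between C1 and C4 that is drawn trans; C1 bears one hydrogen, and C4 bears one hydrogen and the amino group. In this step the vinyl group, bonded to C7 in the reactant, becomes bonded to C4, through the same atom C2. C7-C2 breaks and C4-C2 forms in the same step. C7-C1 rises to a double bond, and C1-C4 drops to a single bond. C7-O8 is drawn double on both sides of the arrow. No hydrogen changes its atom as drawn, and the methylene end keeps its double bond to C2. At the saddle point C2, C4, C1 and C7 form a ring of four atoms, and C7-O8 lies outside that ring. The product is a ketene: C7 now bears double bonds to C1 and O8 and nothing else. C4 is now a stereocentre, drawn with one configuration, bearing the amino group, one hydrogen, the vinyl group and C1. Electronic energies in the gas phase, barriers from the minimum at the reactant end of the path; both levels on geometries from B3LYP-D3(BJ)/def2-SVP. -0.3 kcal/mol: by so much this step's barrier moves from B3LYP/def2-SVP, 65.2 kcal/mol, to B3LYP-D3(BJ)/def2-SVP, 64.9 kcal/mol. Over 808 steps of the class, computed alike, that change has a median of -0.4 kcal/mol; its middle eight tenths run from -1.4 kcal/mol to +0.4 kcal/mol: this step lies inside that span. The class's median move, -0.4 kcal/mol, is small: what counts on a next step of this class computed alike is the allowance: the barrier at B3LYP/def2-SVP with the median added came within 1.0 kcal/mol of the barrier at B3LYP-D3(BJ)/def2-SVP in eight of ten or more of these steps. For this step the sum is 64.8 kcal/mol and the barrier at B3LYP-D3(BJ)/def2-SVP 64.9 kcal/mol: 0.1 kcal/mol apart, within the allowance; taken as it is, the barrier at B3LYP/def2-SVP misses that at B3LYP-D3(BJ)/def2-SVP by 0.3 kcal/mol; this step is one of the 808 steps counted.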